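Which bonds have to be made and broken in `O=[C:5]1[CH2:1][C@@H:2](c2ccccc2F)[O:8]1>>O=[C:5]=[O:8].Fc1ccccc1[CH:2]=[CH2:1]`? C1-C5 breaks and C2-O8 breaks. Nothing joins two atoms that were apart at the start, so the other changes lie in bonds already present: C1-C2 rises to a double bond and O8-C5 rises to a double bond.

What does the reactant look like as drawn? `O=[C:5]1[CH2:1][C@@H:2](c2ccccc2F)[O:8]1` is a cyclic ester with a four-membered ring of C1, C2, O8 and C5. C5 is the carbonyl carbon, with one oxygen outside the ring and O8 inside it. C1 is a methylene carbon between C5 and C2. C2 is a stereocentre: it carries one hydrogen, O8, C1 and a benzene ring, and that benzene ring has its fluorine on the carbon next to the one joined to C2.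

How do these bonds lie in the ring? Every ring bond takes part. C1-C5 and C2-O8 are opposite edges of the ring and share no atom, and C1-C2 and O8-C5 are the other two edges.

What comes out? Cutting the ring at those two opposite edges leaves two fragments. C5 with its two oxygens is `O=C=O`. C1 and C2 with the fluorinated benzene ring are `[CH2:1]=[CH:2]c1ccccc1F`, a terminal alkene with C1 as its methylene end. The stereocentre at C2 is gone in that alkene, and one molecule has become two.

How high is the saddle point between the ring and the two molecules?

Each number in a solvent rests on single points at the gas-phase geometries, in electronic energy at B3LYP-D3(BJ)/def2-SVP, and is set against the gas phase; the barrier is counted from the minimum at the reactant end of the path; up to 0.5 kcal/mol counts as about the same. For this ring opening the calculation finds a barrier of 32.9 kcal/mol in the gas phase.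

Acetonitrile lowers the barrier by 6.3 kcal/mol in the conductor-like model and lowers it by 5.4 kcal/mol in SMD. Toluene lowers the barrier by 3.2 kcal/mol in the conductor-like model and lowers it by 2.5 kcal/mol in SMD. Of the two solvents in the conductor-like model, acetonitrile gives the lower barrier, by 3.1 kcal/mol.

Charges are IAO charges. The labelled atoms are C1, C2, C5 and O8, the four ring atoms as drawn, and at them C1-C5 breaks, C2-O8 breaks, C1-C2 rises to a double bond and O8-C5 rises to a double bond. At the transition state the labelled atoms bear 0.21 e more charge, signs aside, than at the reactant end of the path. In every 100 steps computed alike whose labelled atoms bear over 0.10 e more charge, signs aside, at the transition state, acetonitrile in the conductor-like model lowers the barrier in 64, raises it in 16 and leaves it about the same in 20: this step belongs to the 64 with the lower barrier; in SMD acetonitrile lowers this step's barrier. B3LYP-D3(BJ)/def2-SVP puts this step's gas-phase barrier too low: on the same geometries ωB97M-V/def2-TZVP gives 40.1 kcal/mol.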